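`CO[C:9]([CH:2]=[CH2:4])=[CH2:7].O=C[CH:1]=[CH2:5]`

Six carbons make up the ring in which everything happens: C4, C2, C9 and C7 from the methoxy diene `C=CC(=C)OC`, and C1 and C5 from the enal `C=CC=O`. With its labels the step reads `CO[C:9]([CH:2]=[CH2:4])=[CH2:7].O=C[CH:1]=[CH2:5]>>CO[C:9]1=[CH:2][CH2:4][C@H:1](C=O)[CH2:5][CH2:7]1`. The two new bonds are C4-C1 and C7-C5, and both close in the same step. Inside the diene, C2-C9 rises to a double bond, while C4-C2 drops to a single bond and C9-C7 drops to a single bond. In the enal, C1-C5 drops to a single bond. The methoxy group stays on C9 and the aldehyde group stays on C1, so the product `COC1=CC[C@H](C=O)CC1` is a cyclohexene. At the saddle point the diene is s-cis and the approach is endo.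

How high is the climb to that saddle point? And which of the several numbers that carry the name barrier is meant? A convention comes before any answer: unless something else is named, an energy here is an electronic energy at ωB97M-V/def2-TZVP on geometries from B3LYP-D3(BJ)/def2-SVP in the gas phase, and a barrier is counted from the separated molecules.

On that footing the calculation finds a 14.8 kcal/mol barrier in electronic energy above the separated molecules at ωB97M-V/def2-TZVP//B3LYP-D3(BJ)/def2-SVP in the gas phase. This is the bare number, with the atoms held still. Once the vibrations are let in, going from electronic energy to electronic energy with zero-point energy at B3LYP-D3(BJ)/def2-SVP in the gas phase raises the barrier, counted from the separated molecules, by 2.1 kcal/mol. With thermal terms the optimised structures yield a 15.9 kcal/mol barrier in enthalpy above the separated molecules at ωB97M-V/def2-TZVP//B3LYP-D3(BJ)/def2-SVP in the gas phase.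

What happens on the way to free energy? Here going from electronic energy to free energy (harmonic, 1 atm) at B3LYP-D3(BJ)/def2-SVP in the gas phase raises the barrier, counted from the separated molecules, by 15.4 kcal/mol. The result at the saddle point is a 30.2 kcal/mol barrier in free energy (harmonic, 1 atm) above the separated molecules at ωB97M-V/def2-TZVP//B3LYP-D3(BJ)/def2-SVP in the gas phase. Changing only the standard state, the same harmonic treatment comes to a 28.3 kcal/mol barrier in free energy (harmonic, 1 M) above the separated molecules at ωB97M-V/def2-TZVP//B3LYP-D3(BJ)/def2-SVP in the gas phase.

One refinement remains, and it concerns the softest vibrations. In the treatment after Grimme, the entropy of each vibration is placed between that of a harmonic oscillator and that of a free rotor, closer to the rotor the softer the vibration is, while zero-point energy and enthalpy stay harmonic. With this correction the computed value is a 30.3 kcal/mol barrier in free energy (low modes after Grimme, 1 atm) above the separated molecules at ωB97M-V/def2-TZVP//B3LYP-D3(BJ)/def2-SVP in the gas phase.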